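Exam question: trace the reaction `C=C/[CH:7]=[N+:8](/C)[O-:9].C[C:2](C)=[N:6]CC#N>>C=C[C@@H:7]1[N:8](C)[O:9][N:6](CC#N)[C:2]1(C)C` along its path, from the reactant end to the product end, and state how high its barrier is and where its transition state lies.

The answer starts at the reactant end, with the two partners as drawn on the left and every bond as it stands there. In the left-hand partner a vinyl group stands on C7, C7 is double-bonded to N8, and N8 carries a methyl group and O9. N8 bears the formal positive charge and O9 the formal negative charge. In the other partner C2 carries two methyl groups and is double-bonded to N6, and N6 carries the cyanomethyl group.

The step drawn here, read from left to right, is a 1,3-dipolar cycloaddition of a nitrone to an imine. This way round is one of two ways in which these two partners could add; calculation alone does not settle which way such partners take in an experiment.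

The right-hand side of the drawing shows what has to change. Two bonds form, C7-C2 and O9-N6. They close a ring of five atoms: C7, N8, O9, N6 and C2. C7-N8 drops to a single bond. C2-N6 drops to a single bond. The formal charges on N8 and O9 are gone from the drawn ring, in which O9 stands between N8 and N6. The vinyl group stays on C7, the two methyl groups stay on C2, and the cyanomethyl group stays on N6. The path followed here runs through an exo transition state.

Two conventions apply from here on. Unless something else is named, barriers are counted from the complex of the two partners and given in electronic energy, in the gas phase, at B3LYP-D3(BJ)/def2-SVP. Bond orders are Wiberg bond orders in the IAO basis.

Along the path, the atoms to watch are C7 and C2, and O9 and N6, the two pairs that the new bonds join. 3% of the way along the stretch of the path in which the bonds change, the electronic energy at B3LYP-D3(BJ)/def2-SVP in the gas phase lies 15.7 kcal/mol above the complex of the two partners; C7-C2 measures 2.61 Å (bond order 0.06), O9-N6 measures 2.41 Å (0.05).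

Where, on the stretch that makes C7-C2 and O9-N6, does the transition state lie? 58% of the stretch of the path in which the bonds change lies before the transition state.

Is that transition state early, central or late by the progress of C7-C2 and O9-N6? Early or late is judged here by the bond orders: on average the two forming bonds have come 55% of their way at the transition state (early under 40%, late over 60%), which makes it central; the place on the way, in per cent of the stretch, is a second measure.

How high is the barrier to making C7-C2 and O9-N6? The calculation finds a barrier of 38.7 kcal/mol in electronic energy above the complex of the two partners at B3LYP-D3(BJ)/def2-SVP in the gas phase. Beside it stands a barrier of 39.9 kcal/mol in electronic energy above the complex of the two partners at ωB97M-V/def2-TZVP//B3LYP-D3(BJ)/def2-SVP in the gas phase. The path has a single stage.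

On the product side of the transition state, look again at C7-C2 and O9-N6. 98% of the way along the stretch of the path in which the bonds change, the electronic energy at B3LYP-D3(BJ)/def2-SVP in the gas phase lies 31.9 kcal/mol above the complex of the two partners; C7-C2 measures 1.59 Å (bond order 0.90), O9-N6 measures 1.57 Å (0.84).

At 98% of that stretch the path is not yet at its end: the energy there lies 5.5 kcal/mol above the minimum at the product end of the path. The step carries a 26.4 kcal/mol reaction energy in electronic energy between the minima at the two ends of the path at B3LYP-D3(BJ)/def2-SVP in the gas phase. On the same geometries the more reliable ωB97M-V/def2-TZVP gives this step a reaction energy of +17.0 kcal/mol.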